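The case pairs two small partners, `O[CH:4]=[CH2:6]` and `C[CH:3]=[N+:1]=[CH-:8]`. In the alkene, C4 carries the hydroxyl group and C6 is an unsubstituted methylene end. In the second partner three atoms lie in a row: C3, which bears a methyl group and one hydrogen, then N1 with a formal positive charge, then C8, which bears one hydrogen and a formal negative charge. The product `C[CH:3]1[N:1]=[CH:8][CH2:6][CH:4]1O` is a ring of five atoms built from C3, N1, C8, C6 and C4, so the methyl-bearing carbon ends up next to the hydroxyl-bearing carbon, and the methylene end is joined to C8.

Read off the drawings, two bonds are new. C6-C8 forms, and C4-C3 forms. C4-C6 drops to a single bond, and C3-N1 drops to a single bond as well. The reacting atoms form a ring of five at the transition state.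

Several matters remain open once the drawings have been read. How high is the barrier? Where along the bond changes does the transition state lie? Do the two new bonds develop side by side, or does one run in front of the other? Does the path contain an intermediate?

Two conventions are needed for what comes next. As to energies, unless something else is named, an energy here is an electronic energy at B3LYP-D3(BJ)/def2-SVP in the gas phase, and a barrier is counted from the complex of the two partners. As to bonding, bond orders are Wiberg bond orders in the IAO basis.

The path is followed from the reactant end, and the quantities to watch are the two carbon-carbon separations between the partners. The calculation finds that at 2% of the stretch of the path in which the bonds change the electronic energy at B3LYP-D3(BJ)/def2-SVP in the gas phase is 4.4 kcal/mol above the complex of the two partners, with C6-C8 at 2.70 Å (bond order 0.07), C4-C3 at 2.81 Å (0.05).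

The next thing to look for is the top of the profile. According to the calculation, the transition state comes at 32% of the stretch of the path in which the bonds change. The climb to it comes out as a barrier of 9.9 kcal/mol in electronic energy above the complex of the two partners at B3LYP-D3(BJ)/def2-SVP in the gas phase. On the same geometries the calculation gives a barrier of 12.4 kcal/mol in electronic energy above the complex of the two partners at ωB97M-V/def2-TZVP//B3LYP-D3(BJ)/def2-SVP in the gas phase. On the position of this point, judged by how far the bond changes have come, the transition state is early.

On the relation between the two new bonds, the calculation shows that at the transition state, C6-C8 and C4-C3 are about equally far along. Along the path, C6-C8 is half changed at 48% of the stretch of the path in which the bonds change, and C4-C3 is half changed at 50% of that stretch. What these statements contain is all that is shown here about the two bonds. On the question of an intermediate, the path runs in one stage.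

What remains is the product end, where the same two separations and the energy of the closing ring are the things to inspect. The calculation finds that at 96% of the stretch of the path in which the bonds change the electronic energy at B3LYP-D3(BJ)/def2-SVP in the gas phase is -50.7 kcal/mol above the complex of the two partners, with C6-C8 at 1.60 Å (bond order 0.97), C4-C3 at 1.84 Å (0.86).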